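Two new bonds are drawn in `C[C:9]#[N+:8][CH2-:1].Clc1cccc([C:6]#[N:7])c1>>C[C:9]1=[N:8][CH2:1][N:7]=[C:6]1c1cccc(Cl)c1`: C9-C6 and C1-N7. The step drawn here, read from left to right, is a 1,3-dipolar cycloaddition of a nitrile ylide to a nitrile. Partner A is `[CH2-:1][N+:8]#[C:9]C`, which bears C1, N8 and C9, and partner B is `[N:7]#[C:6]c1cccc(Cl)c1`, which bears C6 and N7.

Now the groups at the reacting ends. In partner A, C1 is a methylene end with a formal negative charge, N8 bears the formal positive charge, and C9 carries a methyl group. In partner B, C6 and N7 make up the cyano group, and C6 is attached to a benzene ring with a chlorine meta to it. The triple bonds C6-N7 and N8-C9 become double bonds in the product. The product holds a five-membered ring. The drawing leaves three questions open: how far do the new bonds get at the transition state, which partner gives electrons, and what does the climb cost?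

How far apart are the joining atoms at the saddle point? The optimised structure has 2.25 Å for C9-C6 and 2.43 Å for C1-N7 at the transition state. At the other end, the closed ring has C9-C6 measuring 1.51 Å at the product end of the path and C1-N7 measuring 1.44 Å.

What do those distances amount to in bonding? The bond orders are of Wiberg's kind, in the IAO basis and the charges are IAO charges, at B3LYP-D3(BJ)/def2-SVP. In these terms the saddle point shows C9-C6 with a bond order of 0.27 at the transition state and C1-N7 with a bond order of 0.21. Alongside them stand C6-N7 with a bond order of 2.56 and C1-N8 with a bond order of 1.53. Where does that place the structure between reactants and product? The two forming bonds have made 23% of their change in bond order on average. This is an early transition state, and the path has a single stage.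

Which partner gives electrons? The two atoms of the C1-N7 contact can be compared. On partner A, C1 has a charge of -0.27 e on C1 at the reactant end of the path and then a charge of -0.16 e on C1 at the transition state. On partner B, N7 has a charge of -0.24 e on N7 at the reactant end of the path and then a charge of -0.31 e on N7 at the transition state.

Energies enter the argument here, and their convention comes first: unless something else is named, an energy here is a free energy (harmonic, 1 M) at PBE0-D3(BJ)/def2-TZVP on geometries from B3LYP-D3(BJ)/def2-SVP in the gas phase, and a barrier is counted from the separated molecules. Between the two possible pairings of frontier orbitals, the gap from the HOMO of partner B to the LUMO of partner A at B3LYP-D3(BJ)/def2-SVP, 7.3 eV, is larger than the gap from the HOMO of partner A to the LUMO of partner B at B3LYP-D3(BJ)/def2-SVP, 3.4 eV.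

What does it cost to bend the two partners into the shape of the saddle point? The electronic distortion energy of partner B at B3LYP-D3(BJ)/def2-SVP in the gas phase, 9.2 kcal/mol, is smaller than that of partner A, 11.2 kcal/mol. The 11.2 kcal/mol of electronic energy to distort partner A, the 9.2 kcal/mol of electronic energy to distort partner B and the electronic interaction energy of -16.3 kcal/mol between them add up to the barrier of 4.1 kcal/mol in electronic energy above the separated molecules at B3LYP-D3(BJ)/def2-SVP in the gas phase.

How high is the barrier once free energy is counted? The calculation gives a barrier of 15.3 kcal/mol in free energy (harmonic, 1 M) above the separated molecules at PBE0-D3(BJ)/def2-TZVP//B3LYP-D3(BJ)/def2-SVP in the gas phase.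

Where does the step end? The closed ring stands at the end of the path, with a -52.5 kcal/mol reaction energy in free energy (harmonic, 1 M) between the separate, relaxed molecules of the two sides at PBE0-D3(BJ)/def2-TZVP//B3LYP-D3(BJ)/def2-SVP in the gas phase.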